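Study notes on the ring closure of a ketene with an aldehyde. Start with what sits on the reacting atoms. In `C[C:1](F)=[C:8]=O`, C1 carries a methyl group and a fluorine and is double-bonded to C8. C8 is the middle carbon of the cumulene and also carries the ketene oxygen. In `CC(C)[CH:2]=[O:6]`, C2 is the aldehyde carbon. It carries an isopropyl group and a hydrogen, and it is double-bonded to O6.

The whole change is `C[C:1](F)=[C:8]=O.CC(C)[CH:2]=[O:6]>>CC(C)[C@@H:2]1[C@@:1](C)(F)[C:8](=O)[O:6]1`. Two bonds form, C1-C2 and C8-O6. C1-C8 drops to a single bond, and C2-O6 drops to a single bond. The product `CC(C)[C@H:2]1[O:6][C:8](=O)[C@:1]1(C)F` is a four-membered ring of three carbons and one oxygen. The former ketene oxygen stays on C8 as a carbonyl oxygen. The methyl group and the fluorine stay on C1, and the isopropyl group stays on C2.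

What would one expect from these structures alone? The forecaster reasoned that C8 should be the most electrophilic site of the ketene and O6 the most nucleophilic site of the aldehyde. It expected C8-O6 to change before C1-C2. The forecaster argued that C1-C2 should trail, in the mistaken belief that it links two relatively electron-rich carbons; the aldehyde carbon C2 is in fact electron-poor. The forecaster thought the fluorine on C1 should lower the ketene's empty orbital at C8 and push C8-O6 further into the lead. The forecaster expected the isopropyl group to delay C1-C2 further.

The forecaster pictured a single concerted event. One transition state with no intermediate should then mark the path, which would run in one stage. The forecaster judged that the transition state should be central, with the leading bond advanced and the trailing bond only beginning. The forecaster also guessed a figure for the barrier above the complex of the two partners. It reasoned that the polarized but uncatalysed closure of a four-membered ring should need that much.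

A note to self on what the numbers mean: what follows is electronic energy at B3LYP-D3(BJ)/def2-SVP in the gas phase wherever nothing else is named, with each barrier counted from the complex of the two partners. Bond orders are Wiberg bond orders in the IAO basis.

Now along the path, reactant end towards product end. The things to watch are the two distances C1-C2 and C8-O6, each with its bond order. 25% into the stretch of the path in which the bonds change, the electronic energy at B3LYP-D3(BJ)/def2-SVP in the gas phase stands at 20.5 kcal/mol above the complex of the two partners; C1-C2 is 2.61 Å long (bond order 0.18), C8-O6 is 1.69 Å long (0.50).

Where does the saddle point lie on this stretch? The transition state comes at 27% of the stretch of the path in which the bonds change. On its position, the blind forecast that the transition state would be central does not hold: judged by how far the bond changes have come, the transition state is early.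

How high is that saddle point? The calculation gives a barrier in electronic energy above the complex of the two partners at B3LYP-D3(BJ)/def2-SVP in the gas phase that comes to 20.6 kcal/mol. Beside it stands a barrier in electronic energy above the complex of the two partners at ωB97M-V/def2-TZVP//B3LYP-D3(BJ)/def2-SVP in the gas phase that comes to 23.4 kcal/mol. The blind forecast of 25.0 kcal/mol for the barrier in electronic energy above the complex of the two partners at B3LYP-D3(BJ)/def2-SVP in the gas phase came out 4.4 kcal/mol too high.

Next, the progress of each new bond along the stretch. C8-O6 reaches half of its change at 27% of the stretch of the path in which the bonds change, and C1-C2 reaches half of its change at 47% of that stretch. For the sequence of the two bonds, the blind forecast that C8-O6 would change before C1-C2 along the path has the numbers leaning its way: they put C8-O6 ahead, though not by enough on every measure for a firm call.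

What about the overall shape of the path? The forecast that the path would run in one stage holds: along the path the bonds change in one stage.

The remaining place to look is the product end of the stretch, with the same two distances and bond orders. 100% into the stretch of the path in which the bonds change, the electronic energy at B3LYP-D3(BJ)/def2-SVP in the gas phase stands at 15.8 kcal/mol below the complex of the two partners; C1-C2 is 1.64 Å long (bond order 0.90), C8-O6 is 1.37 Å long (1.01).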